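Look at the drawing with me: `Br/[CH:5]=[CH:8]/[CH:6]=[CH2:2].FC[CH:4]=[O:9]>>FC[C@@H:4]1[CH2:2][CH:6]=[CH:8][C@@H:5](Br)[O:9]1`. Which groups sit on or next to the reacting atoms? A bromine sits on C5, at one end of the four-carbon chain, and C2 at the other end is a methylene end. In the second molecule, C4 is the aldehyde carbon, double bonded to O9, and the carbon next to C4 carries a fluorine. What must change? Two bonds form, C2-C4 and C5-O9, and they close a six-membered ring with O9 in it. C6-C8 rises to a double bond. C2-C6, C8-C5 and C4-O9 each drop to a single bond.

As drawn, from left to right, this step is a hetero-Diels-Alder reaction of a diene with a heterodienophile.

What would you forecast from the structures alone? The forecaster thought the bromine on C5 would change the barrier only a little. The forecaster reasoned that the fluorine should make the carbonyl a somewhat better acceptor than a plain aliphatic aldehyde. It still expected a carbonyl partner with no acid present to be a poor one. For the far end of the path, the forecaster expected a clear release of energy from the ring closure. It reasoned that the strength of the carbon-oxygen double bond should make the release less than in an all-carbon ring closure.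

So how high is the climb? Note first that unless something else is named, an energy here is an electronic energy at ωB97M-V/def2-TZVP on geometries from B3LYP-D3(BJ)/def2-SVP in the gas phase and a barrier is counted from the separated molecules. The path computed for this step runs through the exo saddle point, though the endo one is lower in energy. The calculation puts the saddle point at a barrier that comes to 23.4 kcal/mol in electronic energy above the separated molecules at ωB97M-V/def2-TZVP//B3LYP-D3(BJ)/def2-SVP in the gas phase. The blind forecast of 24.0 kcal/mol for the barrier in electronic energy above the separated molecules at ωB97M-V/def2-TZVP//B3LYP-D3(BJ)/def2-SVP in the gas phase turned out 0.6 kcal/mol too high, which counts as a hit.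

But where does the count start? Now start it from the complex that the two molecules form. There you read a barrier that comes to 24.8 kcal/mol in electronic energy above the complex of the two partners at ωB97M-V/def2-TZVP//B3LYP-D3(BJ)/def2-SVP in the gas phase. And at the level that made the geometries? Counted from the complex of the two partners the barrier in electronic energy at B3LYP-D3(BJ)/def2-SVP in the gas phase is 2.8 kcal/mol higher than counted from the separated molecules. Keep basis-set superposition in mind: with a double-zeta basis, partners that sit close use each other's basis functions, so the complex and the saddle point both come out a few kcal/mol too low relative to the separated molecules.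

Next, what happens when you keep the geometries and change the method? With the saddle point and the minima on both sides kept as optimised at B3LYP-D3(BJ)/def2-SVP, the barrier in electronic energy above the separated molecules in the gas phase comes to 18.0 kcal/mol at B3LYP-D3(BJ)/def2-SVP, 23.9 kcal/mol at B3LYP/6-31G(d), 19.8 kcal/mol at M06-2X/6-31G(d), 16.1 kcal/mol at PBE0-D3(BJ)/def2-SVP and 23.4 kcal/mol at ωB97M-V/def2-TZVP. Set each against the geometry's own level. Going from B3LYP-D3(BJ)/def2-SVP to B3LYP/6-31G(d)//B3LYP-D3(BJ)/def2-SVP, in electronic energy in the gas phase, raises the barrier, counted from the separated molecules, by 5.9 kcal/mol. Likewise, going from B3LYP-D3(BJ)/def2-SVP to M06-2X/6-31G(d)//B3LYP-D3(BJ)/def2-SVP, in electronic energy in the gas phase, raises the barrier, counted from the separated molecules, by 1.8 kcal/mol. For the remaining method, going from B3LYP-D3(BJ)/def2-SVP to PBE0-D3(BJ)/def2-SVP//B3LYP-D3(BJ)/def2-SVP, in electronic energy in the gas phase, lowers the barrier, counted from the separated molecules, by 1.9 kcal/mol.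

And if you surround the molecules with a continuum? At B3LYP-D3(BJ)/def2-SVP, in electronic energy, a conductor-like polarizable continuum model of acetonitrile in place of the gas phase moves the barrier, counted from the separated molecules, by 0.9 kcal/mol: the two values count as about the same. Beside it, at B3LYP-D3(BJ)/def2-SVP, in electronic energy, the SMD (solvation model based on density) continuum model of acetonitrile in place of the gas phase moves the barrier, counted from the separated molecules, by 0.5 kcal/mol: the two values count as about the same. For the other solvent, at B3LYP-D3(BJ)/def2-SVP, in electronic energy, a conductor-like polarizable continuum model of toluene in place of the gas phase moves the barrier, counted from the separated molecules, by 0.5 kcal/mol: the two values count as about the same. Its second model completes the set: at B3LYP-D3(BJ)/def2-SVP, in electronic energy, the SMD (solvation model based on density) continuum model of toluene in place of the gas phase moves the barrier, counted from the separated molecules, by 0.3 kcal/mol: the two values count as about the same.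

Where does the step lead? The calculation finds a reaction energy that comes to -35.7 kcal/mol in electronic energy between the separate, relaxed molecules of the two sides at ωB97M-V/def2-TZVP//B3LYP-D3(BJ)/def2-SVP in the gas phase. The blind forecast of -21.0 kcal/mol for the reaction energy in electronic energy between the separate, relaxed molecules of the two sides at ωB97M-V/def2-TZVP//B3LYP-D3(BJ)/def2-SVP in the gas phase turned out 14.7 kcal/mol too high. It also reports a reaction energy that comes to -33.9 kcal/mol in electronic energy between the minima at the two ends of the path at ωB97M-V/def2-TZVP//B3LYP-D3(BJ)/def2-SVP in the gas phase. Next comes a reaction energy that comes to -33.8 kcal/mol in electronic energy between the minima at the two ends of the path at B3LYP-D3(BJ)/def2-SVP in the gas phase.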